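In `C[S@@:8]([CH2:7][C:3](Br)=[CH2:2])=[O:4]`, S8 carries a methyl group, the oxygen O4 and the methylene carbon C7. C7 is bonded to C3, which bears the bromine and a double bond to the methylene end C2. The step as drawn runs `C[S@@:8]([CH2:7][C:3](Br)=[CH2:2])=[O:4]>>C[S:8][O:4][CH2:2][C:3](Br)=[CH2:7]`. As drawn, from left to right, this step is a [2,3]-sigmatropic rearrangement of an allylic sulfoxide or selenoxide (the Mislow-Evans type). C2-O4 forms and C7-S8 breaks in the same step. S8-O4 drops to a single bond, C2-C3 drops to a single bond, and C3-C7 rises to a double bond. At the transition state, the reacting atoms form a ring of five atoms.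

The forecaster pictured the sulfinyl oxygen as nucleophilic and the allyl end as electrophilic enough. The forecaster assumed that the methyl group on sulfur would be a spectator. The forecaster thought the bromine on C3 should only mildly perturb the barrier, and it judged that no special activation or penalty would apply. The forecaster argued that the polarized sulfur-oxygen linkage of the sulfoxide should be very stable. It reasoned that the sulfenate ester would swap this linkage and a strong carbon-sulfur bond for a weaker sulfur-oxygen single bond plus a carbon-oxygen single bond. The forecaster concluded that the sulfoxide side should be favoured and the step endothermic.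

For the energies, what follows is electronic energy at ωB97M-V/def2-TZVP on geometries from B3LYP-D3(BJ)/def2-SVP in the gas phase wherever nothing else is named, with each barrier counted from the reactant at its lowest located minimum. The calculation gives a barrier in electronic energy above the reactant at its lowest located minimum at ωB97M-V/def2-TZVP//B3LYP-D3(BJ)/def2-SVP in the gas phase that comes to 26.6 kcal/mol. The blind forecast of 24.0 kcal/mol for the barrier in electronic energy above the reactant at its lowest located minimum at ωB97M-V/def2-TZVP//B3LYP-D3(BJ)/def2-SVP in the gas phase was 2.6 kcal/mol too low.

A second starting point is the minimum at the reactant end of the path. Counted that way, the step has a barrier in electronic energy above the minimum at the reactant end of the path at ωB97M-V/def2-TZVP//B3LYP-D3(BJ)/def2-SVP in the gas phase that comes to 26.6 kcal/mol.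

The same geometries also serve for other levels of theory. The barrier in electronic energy above the reactant at its lowest located minimum in the gas phase, always with the saddle point and the minima on both sides as optimised at B3LYP-D3(BJ)/def2-SVP, comes to 13.8 kcal/mol at B3LYP-D3(BJ)/def2-SVP, 20.6 kcal/mol at B3LYP-D3(BJ)/def2-TZVP, 19.6 kcal/mol at ωB97X-D/def2-SVP, 27.2 kcal/mol at ωB97X-D/def2-TZVP and 26.6 kcal/mol at ωB97M-V/def2-TZVP. Set against the geometry's own level, in electronic energy in the gas phase, the change from B3LYP-D3(BJ)/def2-SVP to B3LYP-D3(BJ)/def2-TZVP//B3LYP-D3(BJ)/def2-SVP raises the barrier, counted from the reactant at its lowest located minimum, by 6.8 kcal/mol. On the same footing, in electronic energy in the gas phase, the change from B3LYP-D3(BJ)/def2-SVP to ωB97X-D/def2-SVP//B3LYP-D3(BJ)/def2-SVP raises the barrier, counted from the reactant at its lowest located minimum, by 5.8 kcal/mol. Finally, in electronic energy in the gas phase, the change from B3LYP-D3(BJ)/def2-SVP to ωB97X-D/def2-TZVP//B3LYP-D3(BJ)/def2-SVP raises the barrier, counted from the reactant at its lowest located minimum, by 13.4 kcal/mol.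

As for where the step leads, the blind forecast of 5.0 kcal/mol for the reaction energy in electronic energy between the separate, relaxed molecules of the two sides at ωB97M-V/def2-TZVP//B3LYP-D3(BJ)/def2-SVP in the gas phase was 4.2 kcal/mol too high. The step shows a reaction energy in electronic energy between the minima at the two ends of the path at ωB97M-V/def2-TZVP//B3LYP-D3(BJ)/def2-SVP in the gas phase that comes to 0.8 kcal/mol. It has a reaction energy in electronic energy between the separate, relaxed molecules of the two sides at ωB97M-V/def2-TZVP//B3LYP-D3(BJ)/def2-SVP in the gas phase that comes to 0.8 kcal/mol. It also has a reaction energy in electronic energy between the minima at the two ends of the path at B3LYP-D3(BJ)/def2-SVP in the gas phase that comes to -9.4 kcal/mol.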